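The chlorofuran `Cl[c:8]1[cH:9][cH:7][cH:2]o1` has two ring carbons joined to its ring oxygen: C8 carries the chlorine and C2 carries a hydrogen. The dimethoxymethyl aldehyde `COC([CH:6]=[O:3])OC` and the 2-chlorophenyl aldehyde `[O:3]=[CH:6]c1ccccc1Cl` differ in one group, the one on the carbonyl carbon C6. In the first, C6 is joined to a saturated carbon bearing two methoxy groups. In the second, C6 is joined to a benzene ring with a chlorine on the neighbouring ring carbon. As drawn for the dimethoxymethyl member, the reaction is `Cl[c:8]1o[cH:2][cH:7][cH:9]1.COC(OC)[CH:6]=[O:3]>>COC(OC)[C@@H:6]1[C@:8]2(Cl)O[C@@H:2]([CH:7]=[CH:9]2)[O:3]1`. C8-C6 forms, and C2-O3 forms. C6-O3, C8-C9 and C2-C7 drop to single bonds, and C9-C7 rises to a double bond. The varied group thus stands directly on an atom that receives a new bond.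

The forecaster reasoned that the barrier would depend mainly on how electron-poor the carbonyl was. It argued that conjugation with the aryl ring would stabilise the free 2-chlorophenyl aldehyde and would be largely lost on the way to the transition state. It reasoned that the two alkoxy oxygens would withdraw electron density through one saturated carbon and make the other carbonyl more electrophilic. That group was thought to offer no conjugation to sacrifice. The forecaster expected the dimethoxymethyl member to have the lower barrier, and it also guessed the size of the gap.

The level is ωB97M-V/def2-TZVP//B3LYP-D3(BJ)/def2-SVP in the gas phase, the energies are given in electronic energy and a barrier is counted from the separated molecules, unless something else is named. As for the order of the two members, the blind forecast that the dimethoxymethyl member would have the lower barrier holds: the barrier in electronic energy above the separated molecules at ωB97M-V/def2-TZVP//B3LYP-D3(BJ)/def2-SVP in the gas phase for the dimethoxymethyl member, 22.1 kcal/mol, is lower than that for the 2-chlorophenyl member, 23.4 kcal/mol. Set side by side, the barrier in electronic energy above the separated molecules at ωB97M-V/def2-TZVP//B3LYP-D3(BJ)/def2-SVP in the gas phase of the dimethoxymethyl member lies 1.3 kcal/mol below that of the 2-chlorophenyl member. The blind forecast of 2.0 kcal/mol for the gap by which the dimethoxymethyl member would lie below the other, both barriers taken in electronic energy above the separated molecules at ωB97M-V/def2-TZVP//B3LYP-D3(BJ)/def2-SVP in the gas phase, came out 0.7 kcal/mol too large, which counts as a hit.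

Each transition state is exo, and its reacting atoms form a ring of six atoms. The varied group stands on C6. The bond to ask about is therefore C8-C6, and then C2-O3 at the other end of the ring. Bond orders are Wiberg bond orders in the IAO basis and charges are IAO charges, at B3LYP-D3(BJ)/def2-SVP. In the 2-chlorophenyl member, C8-C6 and C2-O3 are about equally far along at the transition state of the 2-chlorophenyl member. How evenly the two bonds change is the next question: the synchronicity at the transition state of the dimethoxymethyl member, 0.83, is smaller than that at the transition state of the 2-chlorophenyl member, 0.96. Across the pair, the two members are about the same in the mean share of their change in bond order that the two forming bonds have made, the charge on C8, the charge on C2, the charge on C6 and the charge on O3, all at the transition state. Along the path, the transition state is central in both members.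

The step ends at the bridged product, drawn for the dimethoxymethyl member as `COC(OC)[C@H]1O[C@@H]2C=C[C@@]1(Cl)O2`. Between the two sides of the reaction, the reaction energy in electronic energy between the separate, relaxed molecules of the two sides at ωB97M-V/def2-TZVP//B3LYP-D3(BJ)/def2-SVP in the gas phase for the dimethoxymethyl member, -3.8 kcal/mol, is lower than that for the 2-chlorophenyl member, 0.1 kcal/mol. With the energies taken at the level of the geometries, the barrier in electronic energy above the separated molecules at B3LYP-D3(BJ)/def2-SVP in the gas phase for the 2-chlorophenyl member, 22.3 kcal/mol, is higher than that for the dimethoxymethyl member, 19.9 kcal/mol.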